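A: The forecaster had the drawn reaction, the list of bonds that change and the question put to it. It had no number of the calculation. The drawing it worked from is `O=[S:9]1(=O)[CH2:6][C:4](Cl)=[C:5](OC(F)(F)F)[CH2:8]1>>O=[S:9]=O.FC(F)(F)O[C:5]([C:4](Cl)=[CH2:6])=[CH2:8]`.

B: Start with what the drawing holds, before anyone reasons about it.

A: S9 stands in a five-membered ring with C6, C4, C5 and C8, and it carries two oxygens. C4 bears the chlorine and C5 bears the trifluoromethoxy group, and these two carbons share the ring's double bond. C6 and C8 are the methylene ends, each bonded to S9. C6-S9 and C8-S9 break. C6-C4 rises to a double bond, C5-C8 rises to a double bond, and C4-C5 drops to a single bond. On the right stand sulfur dioxide and a diene that keeps the chlorine on C4 and the trifluoromethoxy group on C5.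

A: As drawn, from left to right, this step is a cheletropic loss of sulfur dioxide from a 3-sulfolene to a diene.

B: What did the forecaster make of the height of the climb, going by the structures alone?

A: The forecaster reasoned that both carbon-sulfur bonds would break in one event. It expected the release of a very stable small molecule and the gain of conjugation to drive the step, at the cost of two bonds broken at once. The forecaster thought that both substituents would withdraw electron density and weaken the sulfur-carbon bonds slightly. It expected a climb that heating could pass, though one that would not be easy.

B: The two methylene ends differ in the drawing. What did it infer from that?

A: The forecaster reasoned that the oxygen of the trifluoromethoxy group would lend lone-pair density toward C5 and keep the C8 side tighter. It thought that the chlorine side would be the better leaving partner. C6-S9 was expected to stretch somewhat beyond C8-S9.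

B: And the look of the saddle point as a whole?

A: The forecaster concluded that both bonds would be partly broken and the diene partly formed, so that the position should be central.

B: Now the calculation. What shape has the path?

A: The path has a single stage.

B: How high is it?

A: For the heights, energies are given in electronic energy at PBE0-D3(BJ)/def2-SVP//B3LYP-D3(BJ)/def2-SVP in the gas phase, unless something else is named, and a barrier is counted from the minimum at the reactant end of the path. In the calculation, the barrier in electronic energy above the minimum at the reactant end of the path in the gas phase, always with the saddle point and the minima on both sides as optimised at B3LYP-D3(BJ)/def2-SVP, comes to 20.0 kcal/mol at B3LYP-D3(BJ)/def2-SVP, 30.4 kcal/mol at M06-2X/6-31G(d), 32.3 kcal/mol at M06-2X/def2-TZVP, 30.1 kcal/mol at ωB97X-D/6-311+G(d,p) and 27.6 kcal/mol at PBE0-D3(BJ)/def2-SVP. The blind forecast of 34.0 kcal/mol for the barrier in electronic energy above the minimum at the reactant end of the path at PBE0-D3(BJ)/def2-SVP//B3LYP-D3(BJ)/def2-SVP in the gas phase came out 6.4 kcal/mol too high.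

B: And the two ends of the path, set against each other?

A: Here the calculation has a 13.1 kcal/mol reaction energy in electronic energy between the minima at the two ends of the path at PBE0-D3(BJ)/def2-SVP//B3LYP-D3(BJ)/def2-SVP in the gas phase.

B: Turn to the breaking bonds. Where do they start?

A: The ring opens with a C6-S9 distance of 1.84 Å at the reactant end of the path and a C8-S9 distance of 1.84 Å.

B: And at the top of the climb, taking C6-S9 alone?

A: Next comes a C6-S9 distance of 2.22 Å at the transition state. The forecast of 2.45 Å for C6-S9 came out 0.23 Å too long.

B: The other carbon-sulfur bond?

A: The optimised structure has a C8-S9 distance of 2.42 Å. For that bond, the forecast of 2.38 Å for C8-S9 came out 0.04 Å too short, which counts as a hit. The guess that C6-S9 would stretch beyond C8-S9 did not hold: C8-S9 is the longer of the two at the transition state.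

B: Distances are one measure. How far have the bonds come by their orders?

A: Here the charges are IAO charges and the bond orders are of Wiberg's kind, in the IAO basis, at B3LYP-D3(BJ)/def2-SVP. The calculation finds a C6-S9 bond order of 0.39 at the transition state and a C8-S9 bond order of 0.29. C6-S9 stands at 48% of its change in bond order, and C8-S9 stands at 60% of its change in bond order.

B: What of the three carbon-carbon bonds that will make up the diene?

A: The carbon frame shows a C6-C4 bond order of 1.33, a C5-C8 bond order of 1.40 and a C4-C5 bond order of 1.38.

B: And the charges on the atoms that part company?

A: S9 carries 1.93 e on S9 at the reactant end of the path, then 1.53 e on S9 at the transition state. C6 has -0.44 e on C6 at the reactant end of the path, then -0.35 e on C6 at the transition state. C8 has -0.46 e on C8 at the reactant end of the path, then -0.33 e on C8 at the transition state.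

B: Where does all of this place the saddle point on the path?

A: The two breaking bonds have made 54% of their change in bond order on average. The blind forecast that the transition state would be central holds: the saddle point is central.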